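Student: When somebody quotes "the barrier" for this cycloaddition, which number do they mean?

Tutor: Let us look at the structures before any number. The furan `Br[c:3]1[cH:7][cH:6][cH:4]o1` carries a bromine on C3, next to the ring oxygen; the other carbon next to that oxygen, C4, bears a hydrogen, as do C6 and C7. The aldehyde `[O:1]=[CH:2]C1CC1` has a cyclopropyl ring on its carbonyl carbon C2, and O1 is the carbonyl oxygen. In the product `Br[C@:3]12[CH:7]=[CH:6][C@H:4]([O:1][C@@H:2]1C1CC1)O2` C3-C2 forms and C4-O1 forms, C7-C6 rises to a double bond, and C2-O1 drops to a single bond. At the transition state the reacting atoms form a ring of six atoms, and the approach is endo.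

The forecaster reasoned that the furan would have to give up the stabilisation of its cyclic pi system. It thought that a carbonyl group should be a poor partner, since its pi bond is strong and nothing on the aldehyde should help. From this one would expect a demanding climb. The forecaster argued that the two new single bonds should only just pay for what is given up.

Now a convention is needed: barriers are counted from the separated molecules; unless something else is named they are given in electronic energy, in the gas phase, at ωB97M-V/def2-TZVP//B3LYP-D3(BJ)/def2-SVP. For this saddle point the calculation finds a 26.7 kcal/mol barrier in electronic energy above the separated molecules at ωB97M-V/def2-TZVP//B3LYP-D3(BJ)/def2-SVP in the gas phase. On the height of the climb: the blind forecast of 33.0 kcal/mol for the barrier in electronic energy above the separated molecules at ωB97M-V/def2-TZVP//B3LYP-D3(BJ)/def2-SVP in the gas phase lies 6.3 kcal/mol over the calculated value. The blind forecast of 2.0 kcal/mol for the reaction energy in electronic energy between the separate, relaxed molecules of the two sides at ωB97M-V/def2-TZVP//B3LYP-D3(BJ)/def2-SVP in the gas phase lies 0.4 kcal/mol over the calculated value and counts as a hit.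

Next we change the kind of energy and keep the saddle point. As a start, going from electronic energy to electronic energy with zero-point energy at B3LYP-D3(BJ)/def2-SVP in the gas phase raises the barrier, counted from the separated molecules, by 1.3 kcal/mol. One step on, going from electronic energy to enthalpy at B3LYP-D3(BJ)/def2-SVP in the gas phase moves the barrier, counted from the separated molecules, by 0.5 kcal/mol, which counts as about the same. The free energy of activation is the free-energy difference between the transition state and its reference, with the thermal and entropic terms at a chosen temperature and standard state included. Here going from electronic energy to free energy (harmonic, 1 atm) at B3LYP-D3(BJ)/def2-SVP in the gas phase raises the barrier, counted from the separated molecules, by 14.8 kcal/mol, and the result is a 41.5 kcal/mol barrier in free energy (harmonic, 1 atm) above the separated molecules at ωB97M-V/def2-TZVP//B3LYP-D3(BJ)/def2-SVP in the gas phase. With the low modes treated after Grimme the same saddle point has a 41.9 kcal/mol barrier in free energy (low modes after Grimme, 1 atm) above the separated molecules at ωB97M-V/def2-TZVP//B3LYP-D3(BJ)/def2-SVP in the gas phase. With the other standard state it has a 39.6 kcal/mol barrier in free energy (harmonic, 1 M) above the separated molecules at ωB97M-V/def2-TZVP//B3LYP-D3(BJ)/def2-SVP in the gas phase, and with both changes a 40.0 kcal/mol barrier in free energy (low modes after Grimme, 1 M) above the separated molecules at ωB97M-V/def2-TZVP//B3LYP-D3(BJ)/def2-SVP in the gas phase.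

Last comes the level of theory, on unchanged geometries: the barrier in electronic energy above the separated molecules in the gas phase, always with the saddle point and the minima on both sides as optimised at B3LYP-D3(BJ)/def2-SVP, comes to 25.9 kcal/mol at B3LYP-D3(BJ)/def2-SVP, 24.8 kcal/mol at B3LYP-D3(BJ)/6-31G(d), 28.9 kcal/mol at B3LYP-D3(BJ)/def2-TZVP, 25.2 kcal/mol at M06-2X/6-31G(d) and 26.7 kcal/mol at ωB97M-V/def2-TZVP. Against the geometry's own level, set against B3LYP-D3(BJ)/def2-SVP, B3LYP-D3(BJ)/6-31G(d)//B3LYP-D3(BJ)/def2-SVP lowers the barrier, counted from the separated molecules, by 1.1 kcal/mol, both in electronic energy in the gas phase. With the triple-zeta basis, set against B3LYP-D3(BJ)/def2-SVP, B3LYP-D3(BJ)/def2-TZVP//B3LYP-D3(BJ)/def2-SVP raises the barrier, counted from the separated molecules, by 3.0 kcal/mol, both in electronic energy in the gas phase. For the remaining functional, set against B3LYP-D3(BJ)/def2-SVP, M06-2X/6-31G(d)//B3LYP-D3(BJ)/def2-SVP moves the barrier, counted from the separated molecules, by 0.7 kcal/mol, which counts as about the same, both in electronic energy in the gas phase.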